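`C1COC([C:3]#[CH:8])O1.C[BH:9]C`

Notes to self on this step. Bonds to account for: C3-B9 forms, C8-H9 forms, B9-H9 breaks. Two bonds form and one breaks, and the atoms involved are just four: C3, C8, B9 and H9. The reaction as drawn: `C1COC([C:3]#[CH:8])O1.C[BH:9]C>>C[B:9](C)[C:3](C1OCCO1)=[CH2:8]`. As drawn, from left to right, this step is a hydroboration of an alkyne by a free monomeric borane, boron and hydrogen adding to one side over four centres.

Reading the left side, the alkyne is `[CH:8]#[C:3]C1OCCO1`: C3 and C8 are joined by the triple bond, C8 is the terminal carbon and carries one hydrogen of its own, and C3 carries a five-membered ring of three carbons and two oxygens. The ring carbon between the two oxygens is the one bonded to C3. The borane is `C[BH:9]C`: B9 holds two methyl groups and H9, nothing else. On the right side, in `[CH2:8]=[C:3]([B:9](C)C)C1OCCO1`, B9 is bonded to C3, the carbon that bears the ring, and the former H9 is bonded to C8, which is now a methylene end. C3 and C8 are joined by a double bond in the drawing. Counting hydrogens: C3 has none in either drawing, C8 has one on the left and two on the right. Boron has three neighbours on both sides: two methyl carbons and H9 on the left, two methyl carbons and C3 on the right. The ring is drawn the same on both sides. What the drawings leave open is the path between them.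

Conventions for the numbers: the level is B3LYP-D3(BJ)/def2-SVP in the gas phase, the energies are given in electronic energy and a barrier is counted from the complex of the two partners, unless something else is named. For the bonds, the charges are IAO charges and the bond orders are of Wiberg's kind, in the IAO basis.

Now along the path from the reactant end. The atoms to look at are C3, B9, C8 and H9. 2% of the way along the stretch of the path in which the bonds change, the electronic energy at B3LYP-D3(BJ)/def2-SVP in the gas phase lies 3.2 kcal/mol above the complex of the two partners; C3-B9 measures 2.36 Å (bond order 0.16), C8-H9 measures 2.38 Å (0.01), B9-H9 measures 1.22 Å (0.94).

Where does the transition state lie? 39% of the stretch of the path in which the bonds change lies before the transition state. How high is it? The calculation gives a barrier that comes to 6.2 kcal/mol in electronic energy above the complex of the two partners at B3LYP-D3(BJ)/def2-SVP in the gas phase. Beside that stands a barrier that comes to 6.5 kcal/mol in electronic energy above the complex of the two partners at ωB97M-V/def2-TZVP//B3LYP-D3(BJ)/def2-SVP in the gas phase. How far have the three bonds come by then? The three forming and breaking bonds have made 23% of their change in bond order at the transition state, on average: by that measure (under 40% early, over 60% late) it is early; where it lies on the way, in per cent of the stretch, is another measure. Along the path the bonds change in one stage.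

Then the atom to watch is H9, which leaves B9 for C8. 76% of the way along the stretch of the path in which the bonds change, the electronic energy at B3LYP-D3(BJ)/def2-SVP in the gas phase lies 14.6 kcal/mol below the complex of the two partners; C3-B9 measures 1.56 Å (bond order 0.87), C8-H9 measures 1.15 Å (0.77), B9-H9 measures 1.68 Å (0.16). The point at 76% of that stretch is not the path's end: its energy stands 37.8 kcal/mol above the minimum at the product end of the path. The calculation gives a reaction energy of -52.4 kcal/mol in electronic energy between the minima at the two ends of the path at B3LYP-D3(BJ)/def2-SVP in the gas phase.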